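`CC[N+:6](=[CH2:9])[O-:2].C[C:3]#[C:7]C=O`

How high is the barrier of this step, and how far does the number differ from one level of theory to another?

Let us begin with the ring of five atoms that the reacting atoms form at the saddle point, C9, N6, O2, C3 and C7, in the step `CC[N+:6](=[CH2:9])[O-:2].C[C:3]#[C:7]C=O>>CC[N:6]1[CH2:9][C:7](C=O)=[C:3](C)[O:2]1`. Take the left side slowly. In `[CH2:9]=[N+:6]([O-:2])CC`, C9 is a methylene end doubly bonded to N6. N6 also bears the ethyl group and O2, with the formal positive charge on N6 and the formal negative charge on O2. In `C[C:3]#[C:7]C=O`, C3 and C7 are joined by a triple bond; C3 carries the methyl group and C7 the aldehyde group. Now the right side. Two bonds form, C9-C7 and O2-C3. C9-N6 drops to a single bond, and C7-C3 drops to a double bond. Both formal charges are gone from the drawn product, `CCN1CC(C=O)=C(C)O1`.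

The step drawn here, read from left to right, is a 1,3-dipolar cycloaddition of a nitrone to an alkyne.

A barrier always belongs to a level, and here the geometries belong to one level too. The saddle point and the minima on both sides were optimised at B3LYP-D3(BJ)/def2-SVP, and every other level below is a single point on those geometries. Three questions stand open. How high is the barrier at that level? What does PBE0-D3(BJ)/def2-SVP give for the same saddle point? And what does ωB97X-D/6-311+G(d,p) give?

Here the level is B3LYP-D3(BJ)/def2-SVP in the gas phase, energies are told in electronic energy and a barrier is measured from the separated molecules, save where something else is named. The step has a 2.6 kcal/mol barrier in electronic energy above the separated molecules at B3LYP-D3(BJ)/def2-SVP in the gas phase. Across the whole step there is a reaction energy of -59.0 kcal/mol in electronic energy between the separate, relaxed molecules of the two sides at B3LYP-D3(BJ)/def2-SVP in the gas phase.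

Take PBE0-D3(BJ)/def2-SVP next. From B3LYP-D3(BJ)/def2-SVP to PBE0-D3(BJ)/def2-SVP//B3LYP-D3(BJ)/def2-SVP the barrier, counted from the separated molecules, falls by 1.5 kcal/mol; both barriers are in electronic energy in the gas phase. The saddle point now carries a 1.1 kcal/mol barrier in electronic energy above the separated molecules at PBE0-D3(BJ)/def2-SVP//B3LYP-D3(BJ)/def2-SVP in the gas phase. It also carries an 11.4 kcal/mol barrier in electronic energy above the complex of the two partners at PBE0-D3(BJ)/def2-SVP//B3LYP-D3(BJ)/def2-SVP in the gas phase. One caution: in a basis of this size each partner borrows the other's basis functions once the two are close, which lowers the complex and the transition state by a few kcal/mol against the separated molecules (basis-set superposition). For the whole step comes a reaction energy of -66.5 kcal/mol in electronic energy between the separate, relaxed molecules of the two sides at PBE0-D3(BJ)/def2-SVP//B3LYP-D3(BJ)/def2-SVP in the gas phase.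

The third level on our list is ωB97X-D/6-311+G(d,p). Here the step has an 8.2 kcal/mol barrier in electronic energy above the separated molecules at ωB97X-D/6-311+G(d,p)//B3LYP-D3(BJ)/def2-SVP in the gas phase. Its figure for the whole step is a reaction energy of -58.0 kcal/mol in electronic energy between the separate, relaxed molecules of the two sides at ωB97X-D/6-311+G(d,p)//B3LYP-D3(BJ)/def2-SVP in the gas phase. From B3LYP-D3(BJ)/def2-SVP to ωB97X-D/6-311+G(d,p)//B3LYP-D3(BJ)/def2-SVP the barrier, counted from the separated molecules, rises by 5.6 kcal/mol; both barriers are in electronic energy in the gas phase.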